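`[CH:6]#[N+:4][S-:8].C[C:1](C)=[CH:9]c1ccoc1>>C[C:1]1(C)[CH:6]=[N:4][S:8][C@H:9]1c1ccoc1`

`[CH:6]#[N+:4][S-:8].C[C:1](C)=[CH:9]C=O>>C[C:1]1(C)[CH:6]=[N:4][S:8][C@@H:9]1C=O`

The two reactions shown share their class: either one, taken from left to right as drawn, is a 1,3-dipolar cycloaddition of a nitrile sulfide to an alkene.

The single change between the two structures is the group on C9: the 3-furyl member carries a 3-furyl group there, the formyl member a formyl group. On the left-hand side of each reaction stand two molecules: the nitrile sulfide, with its chain of C6, N4 and S8, and an alkene in which C1, bearing two methyl groups, is double-bonded to C9. On the right-hand side of each stands one molecule with a five-membered ring. That ring runs from C1 through C6, N4, S8 and C9 back to C1. The right-hand side has two bonds that the left-hand side has not: C6-C1 and S8-C9. C1-C9 drops to a single bond. C6-N4, drawn triple on the left-hand side, is drawn double on the right-hand side, and the formal charges on N4 and S8 are gone. On both sides the changed group stands directly on C9, an atom whose bonds change: on the left-hand side on an alkene carbon, on the right-hand side on the ring carbon bonded to S8. The 3-furyl group is attached through one of its ring carbons, the formyl group through its carbonyl carbon.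

Reaction energies are ranked with their signs, the more negative being the lower, and not ranked at 1.0 kcal/mol or less apart; right-hand side less left-hand side, taken between the separate, relaxed molecules of the two sides: that is either member's reaction energy; reactants and products keep the structures optimised at B3LYP-D3(BJ)/def2-SVP, where their harmonic frequencies are computed as well; the level B3LYP-D3(BJ)/def2-SVP and the gas phase are common to the four reaction energies; in the free energies the temperature is 298.15 K and each molecule is an ideal gas at 1 atm; both reactions join two molecules into one; the entropy lost with the free motion of two molecules enters only the free energy, with a plus sign.

The 3-furyl member's reaction energy in electronic energy amounts to -42.5 kcal/mol, the formyl member's to -39.1 kcal/mol: a difference of 3.4 kcal/mol, and the 3-furyl member lies lower.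

In free energy the reaction energy of the 3-furyl member is -25.2 kcal/mol and that of the formyl member -22.4 kcal/mol: a difference of 2.8 kcal/mol, and the 3-furyl member lies lower.

Run the formyl member's reaction forwards and the 3-furyl member's backwards, on paper: the energy of that exchange is the formyl member's reaction energy less the 3-furyl member's.

The step from electronic energy to free energy changes the reaction energy of the 3-furyl member by +17.3 kcal/mol and that of the formyl member by +16.7 kcal/mol: the difference goes from +3.4 kcal/mol to +2.8 kcal/mol, a change of 0.6 kcal/mol.

In this class, where 1,131 pairs of 621 reactions are counted, this change of the kind of energy shifts a reaction energy by 17.4 kcal/mol and the difference within a pair by 0.7 kcal/mol, median sizes; in eight pairs out of ten the difference changes by at most 1.4 kcal/mol; 879 pairs can be ranked in electronic energy, and in free energy the ranking is unchanged in 802, reversed in none and lost, as too close, in 77; this pair is part of that count.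

On a further pair from this class, take the difference in free energy to be its value in electronic energy: within 1.4 kcal/mol of that value eight times out of ten; the lower member stays the lower in 802 of 879 pairs that can be ranked; single reaction energies are shifted at least twice as much, 17.4 kcal/mol against 0.7 kcal/mol in the median; agreement between the two settings is counted; the accuracy of the harmonic treatment is a separate matter.

This pair: a change of 0.6 kcal/mol in the difference, within the 1.4 kcal/mol that covers eight pairs in ten; the 3-furyl member stays the lower member, in electronic energy and in free energy.

How often such an estimate holds was counted on some computed cases of the class; for further cases it may hold less often.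

With the geometries unchanged, a better level, ωB97M-V/def2-TZVP, gives electronic reaction energies of -51.0 kcal/mol for the 3-furyl member and -49.1 kcal/mol for the formyl member.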